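Note to self, the step to keep in mind: `C/[N:4]=[N+:2](\C)[N-:9]C(=O)C(F)(F)F.COC(=O)[CH:7]=[CH2:3]>>COC(=O)[C@H:7]1[N:9](C(=O)C(F)(F)F)[N:2](C)[N:4](C)[CH2:3]1`.

On seeing the structures the forecaster thought of a three-nitrogen dipole meeting an alkene activated by its ester.

The step drawn here, read from left to right, is a 1,3-dipolar cycloaddition of an azimine to an alkene.

Partner A is `C/[N:4]=[N+:2](\C)[N-:9]C(=O)C(F)(F)F`, which bears N2, N4 and N9, and partner B is `[CH2:3]=[CH:7]C(=O)OC`, which bears C3 and C7.

Reading the drawing: N9 carries the trifluoroacetyl group, N2 and N4 each carry a methyl group, the ester group stands on C7, and C3 is the methylene end. N4-C3 and N9-C7 are the two new bonds, and the product has a ring of five atoms: C3, C7, N9, N2 and N4.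

The forecaster reasoned that the trifluoroacetyl group would draw the negative charge of N9 into the carbonyl and the trifluoromethyl group. That terminus should then be less nucleophilic, and the whole dipole should be less reactive than a plain azimine. The forecaster inferred that N4 would therefore be the more nucleophilic end and would pair with the electrophilic C3. It expected the ester to stabilise negative character developing at C7 while the bond to the acylated N9 would lag. From this it expected N4-C3 to be clearly shorter than N9-C7 at the transition state, with N9-C7 still quite long. The barrier should come from a dipole damped by its acyl group reacting with an activated alkene. The forecaster concluded that two long forming bonds and such a barrier would mean an early transition state.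

Now the calculation, starting with the geometry. At the methylene end the optimised structure has N4-C3 measuring 1.97 Å at the transition state, and the forecast of 2.08 Å for N4-C3 was 0.11 Å too long, which counts as a hit.

At the carbon bearing the ester the saddle point has N9-C7 measuring 2.30 Å; the forecast of 2.32 Å for N9-C7 was 0.02 Å too long, which counts as a hit.

N9-C7 at the transition state, 2.30 Å, is longer than N4-C3, 1.97 Å.

Then the energy of reaching that geometry. What follows is electronic energy at M06-2X/def2-TZVP on geometries from B3LYP-D3(BJ)/def2-SVP in the gas phase wherever nothing else is named, with each barrier counted from the separated molecules. The path computed for this step runs through the exo saddle point.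

Start with the cost of bending the two molecules and what they get back from each other. The 12.5 kcal/mol of electronic energy to distort partner A, the 9.1 kcal/mol of electronic energy to distort partner B and the electronic interaction energy of -18.1 kcal/mol between them add up to the barrier of 3.5 kcal/mol in electronic energy above the separated molecules at B3LYP-D3(BJ)/def2-SVP in the gas phase.

Split by partner, the electronic distortion energy of partner B at B3LYP-D3(BJ)/def2-SVP in the gas phase, 9.1 kcal/mol, is smaller than that of partner A, 12.5 kcal/mol.

On the orbital side, the gap from the HOMO of partner A to the LUMO of partner B at B3LYP-D3(BJ)/def2-SVP, 5.6 eV, is larger than the gap from the HOMO of partner B to the LUMO of partner A at B3LYP-D3(BJ)/def2-SVP, 5.3 eV.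

Back to the main question of how high the step is: the climb comes out as a barrier in electronic energy above the separated molecules at M06-2X/def2-TZVP//B3LYP-D3(BJ)/def2-SVP in the gas phase that comes to 12.0 kcal/mol; the blind forecast of 11.5 kcal/mol for the barrier in electronic energy above the separated molecules at M06-2X/def2-TZVP//B3LYP-D3(BJ)/def2-SVP in the gas phase was 0.5 kcal/mol too low, which counts as a hit.

For the step from end to end the calculation has a -45.6 kcal/mol reaction energy in electronic energy between the separate, relaxed molecules of the two sides at M06-2X/def2-TZVP//B3LYP-D3(BJ)/def2-SVP in the gas phase.

Next comes the look of the transition state. The bond orders are of Wiberg's kind, in the IAO basis and the charges are IAO charges, at B3LYP-D3(BJ)/def2-SVP.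

Along the path the bonds change in one stage.

The two new bonds show a bond order of 0.47 for N4-C3 at the transition state and a bond order of 0.28 for N9-C7.

In the old framework of the dipole and the alkene the same point has a bond order of 1.29 for N4-N2, a bond order of 1.23 for N2-N9 and a bond order of 1.45 for C3-C7.

Put as progress, N4-C3 stands at 47% of its change in bond order, and N9-C7 stands at 30% of its change in bond order.

On average the two forming bonds stand at 38% of their change in bond order, and the step has a synchronicity of 0.77 at the transition state.

The blind forecast that the transition state would be early holds: the saddle point is early.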